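`COC(=O)[C:1]1=[C:9](C(F)(F)F)[N:7](C)[C:2](=[O:3])[C:10]1=O>>COC(=O)[C:1](/[C:9](C(F)(F)F)=[N:7]/C)=[C:10]=O.[C-:2]#[O+:3]`

`COC(=O)[C:1]1=[C:9](OC)[N:7](C)[C:2](=[O:3])[C:10]1=[O:5]>>COC(=O)[C:1](/[C:9](OC)=[N:7]/C)=[C:10]=[O:5].[C-:2]#[O+:3]`

One class holds both reactions shown: taken from left to right as drawn, either one is a loss of carbon monoxide from a pyrrole-2,3-dione to an imidoylketene.

The single change between the two structures is the group on C9: a trifluoromethyl group in the trifluoromethyl member, a methoxy group in the methoxy member. On the left-hand side of each reaction stands one molecule built on a five-membered ring of C1, C9, N7, C2 and C10, with a carbonyl group at C2 and another at C10. On the right-hand side stand two molecules: an open chain that holds an imine at C9 and N7 and a ketene at C1 and C10, and carbon monoxide, made up of C2 and O3. Two bonds are gone on the right-hand side, N7-C2 and C2-C10, and the ring is gone with them. The right-hand side has no bond between two atoms that are unconnected on the left-hand side. N7-C9 rises to a double bond. C10-C1 rises to a double bond. C1-C9 drops to a single bond. C2-O3 rises to a triple bond. On both sides the varied group sits directly on C9, an atom of the two changing bonds N7-C9 and C1-C9. On the left-hand side, C9 is also next to N7, one end of the broken bond N7-C2.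

A reaction energy is, for both members, the difference between the separate, relaxed molecules of the two sides, left-hand side subtracted from right-hand side; lower means further towards the negative; at 1.0 kcal/mol or less apart, two reaction energies are too close to call; what is compared throughout is the reaction energy at B3LYP-D3(BJ)/def2-SVP in the gas phase; the structures of reactants and products were optimised once, at B3LYP-D3(BJ)/def2-SVP, and their harmonic frequencies come from that level too; the conditions behind a free energy are an ideal gas at 1 atm for each molecule, and 298.15 K; one molecule ends as two in both reactions: translation and rotation are gained at the cost of vibration, a gain of entropy that the free energy counts and the electronic energy does not.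

For the reaction energy in electronic energy the calculation returns 35.2 kcal/mol for the trifluoromethyl member and 41.4 kcal/mol for the methoxy member; the trifluoromethyl member's reaction energy is the lower of the two, by 6.2 kcal/mol.

The trifluoromethyl member has a reaction energy of 19.2 kcal/mol in free energy, the methoxy member one of 24.5 kcal/mol; the difference comes to 5.3 kcal/mol, and the lower value belongs to the trifluoromethyl member.

On paper, the methoxy member's reaction forwards and the trifluoromethyl member's backwards add up to an exchange, whose energy is the methoxy member's reaction energy less the trifluoromethyl member's.

The shifts from electronic energy to free energy are -16.0 kcal/mol (the trifluoromethyl member) and -16.9 kcal/mol (the methoxy member); the difference was +6.2 kcal/mol and becomes +5.3 kcal/mol: a change of 0.9 kcal/mol.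

For this class the count runs over 202 pairs, which draw on 139 reactions: signs aside, the median is 16.5 kcal/mol for a reaction energy's shift and 0.4 kcal/mol for a difference's change, and 0.8 kcal/mol bounds the change in eight pairs out of ten; a lower member is named in electronic energy in 150 pairs; in free energy that member stays lower in 144, gives way in none, and the call is too close in 6; that count includes this pair.

On a further pair from this class, take the difference as it stands in electronic energy and use that value in free energy: eight pairs out of ten stay within 0.8 kcal/mol; the lower member stays the lower in 144 of 150 pairs that can be ranked; one reaction energy alone shifts by 16.5 kcal/mol in the median, at least double the 0.4 kcal/mol of a difference; the 0.8 kcal/mol reflects how the differences scatter, not how accurate the harmonic treatment is.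

This pair: a change of 0.9 kcal/mol in the difference, outside the 0.8 kcal/mol that covers eight pairs in ten; the trifluoromethyl member stays the lower member, in electronic energy and in free energy.

How often such an estimate holds was counted on some computed cases of the class; for further cases it may hold less often.

With the geometries unchanged, a better level, ωB97M-V/def2-TZVP, gives electronic reaction energies of +24.4 kcal/mol for the trifluoromethyl member and +30.4 kcal/mol for the methoxy member.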